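`C[Si:9](C)(C)[N:6](c1ccccc1F)[CH:4]=[O:2]`

Two bonds concern us on the board, Si9-O2 and Si9-N6, and we write them into the whole step: `C[Si:9](C)(C)[N:6](c1ccccc1F)[CH:4]=[O:2]>>C[Si:9](C)(C)[O:2]/[CH:4]=[N:6]/c1ccccc1F`. Si9-O2 forms and Si9-N6 breaks. C4-O2 drops to a single bond and N6-C4 rises to a double bond. The three methyl groups stay on Si9, and the fluorine-bearing benzene ring stays on N6. The step drawn here, read from left to right, is a 1,3-shift of a silyl group from nitrogen to oxygen.

We locate the saddle point and the minima on both sides at B3LYP-D3(BJ)/def2-SVP in the gas phase. Every further level we discuss is a single point on those geometries. So we have two questions for the board. How high is this saddle point above the reactant? And how far does that number differ from level to level?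

Energies are given in electronic energy at B3LYP-D3(BJ)/def2-SVP in the gas phase, unless something else is named, and a barrier is counted from the reactant at its lowest located minimum. For the climb to the saddle point, the calculation finds a barrier in electronic energy above the reactant at its lowest located minimum at B3LYP-D3(BJ)/def2-SVP in the gas phase that comes to 21.2 kcal/mol. Now we keep the geometries and change the level. The first single point brings a barrier in electronic energy above the reactant at its lowest located minimum at B3LYP/6-31G(d)//B3LYP-D3(BJ)/def2-SVP in the gas phase that comes to 18.9 kcal/mol. Next on the board stands a barrier in electronic energy above the reactant at its lowest located minimum at PBE0-D3(BJ)/def2-SVP//B3LYP-D3(BJ)/def2-SVP in the gas phase that comes to 19.8 kcal/mol. The third single point yields a barrier in electronic energy above the reactant at its lowest located minimum at M06-2X/6-311+G(d,p)//B3LYP-D3(BJ)/def2-SVP in the gas phase that comes to 22.1 kcal/mol. Beside it we write a barrier in electronic energy above the reactant at its lowest located minimum at ωB97X-D/6-311+G(d,p)//B3LYP-D3(BJ)/def2-SVP in the gas phase that comes to 22.1 kcal/mol.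

Now the other end of the path: where does the product lie relative to the reactant? We start from a reaction energy in electronic energy between the separate, relaxed molecules of the two sides at B3LYP-D3(BJ)/def2-SVP in the gas phase that comes to 4.0 kcal/mol. The first single point brings a reaction energy in electronic energy between the separate, relaxed molecules of the two sides at B3LYP/6-31G(d)//B3LYP-D3(BJ)/def2-SVP in the gas phase that comes to -0.6 kcal/mol. Next on the board stands a reaction energy in electronic energy between the separate, relaxed molecules of the two sides at PBE0-D3(BJ)/def2-SVP//B3LYP-D3(BJ)/def2-SVP in the gas phase that comes to 4.7 kcal/mol. The third single point yields a reaction energy in electronic energy between the separate, relaxed molecules of the two sides at M06-2X/6-311+G(d,p)//B3LYP-D3(BJ)/def2-SVP in the gas phase that comes to 3.5 kcal/mol. Beside it we write a reaction energy in electronic energy between the separate, relaxed molecules of the two sides at ωB97X-D/6-311+G(d,p)//B3LYP-D3(BJ)/def2-SVP in the gas phase that comes to 5.1 kcal/mol.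

That leaves the differences in the barrier, taken against the level of the geometries and in the order we have used so far. We begin again with the first single point: going from B3LYP-D3(BJ)/def2-SVP to B3LYP/6-31G(d)//B3LYP-D3(BJ)/def2-SVP, in electronic energy in the gas phase, lowers the barrier, counted from the reactant at its lowest located minimum, by 2.3 kcal/mol. For the second, going from B3LYP-D3(BJ)/def2-SVP to PBE0-D3(BJ)/def2-SVP//B3LYP-D3(BJ)/def2-SVP, in electronic energy in the gas phase, lowers the barrier, counted from the reactant at its lowest located minimum, by 1.3 kcal/mol. On the third, going from B3LYP-D3(BJ)/def2-SVP to M06-2X/6-311+G(d,p)//B3LYP-D3(BJ)/def2-SVP, in electronic energy in the gas phase, moves the barrier, counted from the reactant at its lowest located minimum, by 0.9 kcal/mol, which counts as about the same. And for the fourth, going from B3LYP-D3(BJ)/def2-SVP to ωB97X-D/6-311+G(d,p)//B3LYP-D3(BJ)/def2-SVP, in electronic energy in the gas phase, moves the barrier, counted from the reactant at its lowest located minimum, by 0.9 kcal/mol, which counts as about the same.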